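The step as drawn is `C[C:9]([CH:3]=[CH2:1])=[CH2:6].C[C:2](C)=[CH:5]C(=O)C(F)(F)F>>C[C:9]1=[CH:3][CH2:1][C@H:5](C(=O)C(F)(F)F)[C:2](C)(C)[CH2:6]1`. In `C[C:9]([CH:3]=[CH2:1])=[CH2:6]`, the four carbons C1, C3, C9 and C6 form a chain with a double bond at each end; C1 and C6 are methylene ends, and the inner carbon C9 carries a methyl group. In `C[C:2](C)=[CH:5]C(=O)C(F)(F)F`, C2 carries two methyl groups, while C5 carries one hydrogen and the trifluoroacetyl group. As drawn, from left to right, this step is a Diels-Alder reaction.

The drawn product has two new bonds. C1-C5 joins one methylene end to the carbon with the trifluoroacetyl group, and C6-C2 joins the other methylene end to the carbon with two methyl groups. A six-membered ring closes in the product, and C5 is a stereocentre there. C1-C3, C9-C6 and C5-C2 each drop to a single bond, and C3-C9 rises to a double bond.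

The saddle point and the minima on both sides were optimised at B3LYP-D3(BJ)/def2-SVP in the gas phase. At the saddle point the reacting atoms form a ring of six atoms, and the arrangement is exo, with the carbonyl of the trifluoroacetyl group s-cis to the reacting C5-C2 double bond. How high is the barrier at the level of the geometry? How far does that number differ at other levels on these structures?

What follows is electronic energy at B3LYP-D3(BJ)/def2-SVP in the gas phase, with each barrier counted from the separated molecules, wherever nothing else is named. Three single-point levels are taken in turn. From B3LYP-D3(BJ)/def2-SVP to B3LYP/6-31G(d)//B3LYP-D3(BJ)/def2-SVP the barrier, counted from the separated molecules, rises by 11.4 kcal/mol; both barriers are in electronic energy in the gas phase. The next level differs from the level of the geometry in the basis set alone. From B3LYP-D3(BJ)/def2-SVP to B3LYP-D3(BJ)/def2-TZVP//B3LYP-D3(BJ)/def2-SVP the barrier, counted from the separated molecules, rises by 4.3 kcal/mol; both barriers are in electronic energy in the gas phase. The last level keeps that basis set and changes the functional. From B3LYP-D3(BJ)/def2-SVP to ωB97X-D/def2-TZVP//B3LYP-D3(BJ)/def2-SVP the barrier, counted from the separated molecules, rises by 7.8 kcal/mol; both barriers are in electronic energy in the gas phase.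

The barriers themselves stand in the same order of levels. Keeping the structures of the saddle point and of the minima on both sides as B3LYP-D3(BJ)/def2-SVP gave them, the barrier in electronic energy above the separated molecules in the gas phase is 13.4 kcal/mol at B3LYP-D3(BJ)/def2-SVP, 24.8 kcal/mol at B3LYP/6-31G(d), 17.7 kcal/mol at B3LYP-D3(BJ)/def2-TZVP and 21.2 kcal/mol at ωB97X-D/def2-TZVP.

Now the energy of the whole step, from the two reactants to the ring product. For the level of the geometry, the calculation has a reaction energy of -40.4 kcal/mol in electronic energy between the separate, relaxed molecules of the two sides at B3LYP-D3(BJ)/def2-SVP in the gas phase. Taken in the same order, the next level gives a reaction energy of -29.5 kcal/mol in electronic energy between the separate, relaxed molecules of the two sides at B3LYP/6-31G(d)//B3LYP-D3(BJ)/def2-SVP in the gas phase. Then comes a reaction energy of -31.8 kcal/mol in electronic energy between the separate, relaxed molecules of the two sides at B3LYP-D3(BJ)/def2-TZVP//B3LYP-D3(BJ)/def2-SVP in the gas phase, and the last level gives a reaction energy of -41.2 kcal/mol in electronic energy between the separate, relaxed molecules of the two sides at ωB97X-D/def2-TZVP//B3LYP-D3(BJ)/def2-SVP in the gas phase.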